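Bonds to make and break in `[Cl:9][C:5][Cl:7].CCOC[C:6]#[CH:3]>>CCOC[C:6]1=[CH:3][C@@:5]1([Cl:9])[Cl:7]`: C5-C3 and C5-C6 form, and C3-C6 is a triple bond on the left and a double bond on the right. The step drawn here, read from left to right, is an addition of a singlet carbene to an alkyne (a cyclopropene forms).

Taking the partners one at a time. The one on the left is dichlorocarbene: C5 is a carbon holding Cl9 and Cl7 and nothing else, with two bonds to its name, no hydrogen and no formal charge as drawn. The other partner is ethyl propargyl ether, a terminal alkyne. C3 is the terminal carbon of its triple bond and carries one hydrogen. C6 is the internal carbon and carries the side chain: a methylene group, then the ether oxygen, then an ethyl group. None of the chain's atoms has a label, and none of its bonds is among those that change.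

Note for later: the two alkyne carbons differ, C3 with its hydrogen and C6 with its chain, yet C5 is bonded to both in the product, so the drawing leaves no question of which end it attaches to. No bond breaks as drawn. Cl9-C5 and C5-Cl7 are single bonds on both sides of the arrow.

What is new in the product is the three-membered ring of C3, C5 and C6, a cyclopropene: C5 now bears two ring bonds and two chlorines, C3 a hydrogen, C6 the ethoxymethyl chain.

The geometries come from B3LYP-D3(BJ)/def2-SVP; the barriers, electronic energies in the gas phase, count from the complex of the two partners. The two molecules first bind to a complex that lies 5.2 kcal/mol below them at B3LYP-D3(BJ)/def2-SVP; the saddle point lies above that complex and 1.1 kcal/mol below the separated molecules: hence the barriers here count from the complex. Keep basis-set superposition in mind: with a double-zeta basis, partners that sit close use each other's basis functions, so the complex and the saddle point both come out a few kcal/mol too low relative to the separated molecules. At B3LYP-D3(BJ)/def2-SVP this step's barrier is 4.1 kcal/mol, at ωB97M-V/def2-TZVP 7.7 kcal/mol: a move by +3.6 kcal/mol. Over 111 steps of the class, computed alike, that change has a median of +3.5 kcal/mol; its middle eight tenths run from +2.4 kcal/mol to +5.5 kcal/mol: this step lies inside that span. What to allow for on a next step of this class computed alike: 2.0 kcal/mol around the barrier at B3LYP-D3(BJ)/def2-SVP with the class's median added, as in eight of ten or more of these steps. This step's own sum, 7.6 kcal/mol, misses its barrier at ωB97M-V/def2-TZVP by 0.1 kcal/mol: within the allowance; with nothing added the two barriers lie 3.6 kcal/mol apart; this step is itself among the 111 steps counted.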